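`N#C/[CH:9]=[CH:6]\[CH:2]=[CH2:7].CCOC(=O)[C:4]#[CH:1]`

The ring of six reacting atoms at the saddle point runs through C7, C2, C6, C9, C1 and C4 in the reaction `N#C/[CH:9]=[CH:6]\[CH:2]=[CH2:7].CCOC(=O)[C:4]#[CH:1]>>CCOC(=O)[C:4]1=[CH:1][C@@H:9](C#N)[CH:6]=[CH:2][CH2:7]1`. The step drawn here, read from left to right, is a Diels-Alder reaction with an alkyne as the dienophile. Turning an acyl group about its bond to the alkyne carbon can give more than one saddle point, and only one of them is given here, so its barrier is not shown to be the lowest; in a check of twelve reactions of ester and ketone alkynes (b3lyp-d3bj with def2-svp, three starts each, one group turned) two or three were found, the next about as high as the lowest on ten. The diene `[CH2:7]=[CH:2]/[CH:6]=[CH:9]\C#N` is a chain of four carbons, C9, C6, C2 and C7, with double bonds at C6-C9 and C7-C2 joined through the single bond C2-C6. Its end C7 is an unsubstituted methylene. Its other end, C9, bears one hydrogen and the cyano group, which stands cis to C2 across the C6-C9 double bond. The dienophile `[CH:1]#[C:4]C(=O)OCC` is ethyl propiolate: C1 is the terminal alkyne carbon with its hydrogen, and C4 bears the ethyl ester group through the carbonyl carbon. Two bonds form: C7-C4 joins the methylene end to the ester-bearing carbon, and C9-C1 joins the cyano-bearing end to the hydrogen-bearing alkyne carbon. C2-C6 rises to a double bond, C7-C2 drops to a single bond, C6-C9 drops to a single bond, and C4-C1 drops to a double bond. The product `CCOC(=O)[C:4]1=[CH:1][C@@H:9](C#N)[CH:6]=[CH:2][CH2:7]1` has a new ring of six carbons, in which C9 bears the cyano group and one hydrogen, C7 two hydrogens, and C4 the ester group. Measured from the separated molecules, the two barriers share one level, B3LYP-D3(BJ)/def2-SVP, which also gave geometries and harmonic frequencies; each gas counts as ideal, 1 atm, 298.15 K; in this class two molecules meet at the saddle point. A free energy of activation holds more than the electronic barrier: the changes in zero-point energy and thermal enthalpy, and the entropy change times minus the temperature. The correction of +13.7 kcal/mol carries this step's electronic barrier, 17.0 kcal/mol, to the barrier in free energy, 30.7 kcal/mol. Two molecules become one unit at the saddle point, so free motion turns into vibration: the entropy term alone comes to +13.3 kcal/mol. Over 377 counted steps of the class: a median correction of +13.5 kcal/mol, +11.9 kcal/mol to +15.3 kcal/mol for four in five; this step's correction lies inside that range. With only the electronic barrier of a further step in hand: add 13.5 kcal/mol, keep 1.8 kcal/mol as margin; at least four of five counted steps lay inside. Here: 30.5 kcal/mol by the sum, 30.7 kcal/mol by the calculation: 0.2 kcal/mol apart, inside the margin.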